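At the reactant end of the path I have an open chain, and the step as drawn is `CCC[C:5]#[N+:4][N-:8]/[C:1](C)=[N:2]/C1CC1>>CCC[c:5]1[n:4][n:8][c:1](C)[n:2]1C1CC1`. Take the chain atom by atom. C5 carries the propyl group and is triply bonded to N4, which holds the formal plus charge. N4 is joined to N8, which holds the formal minus charge. N8 is joined to C1, and C1 carries a methyl group and is double bonded to N2. N2 carries the cyclopropyl group and has no formal charge. So the chain runs C5, N4, N8, C1, N2, and its two ends are C5 and N2, with no bond between them yet.

One bond forms in the drawing, C5-N2, and it ties those two ends together. No bond is drawn as breaking, nothing leaves and no hydrogen moves, so the product is an isomer of the starting material. The ring in the product holds five atoms, three nitrogens and two carbons, and it is drawn with no formal charges. The cyclopropyl group ends up on a ring nitrogen. The drawing also asks for changes along the chain: N8-C1 rises to a double bond, C1-N2 drops to a single bond, and C5-N4 drops to a double bond. The step drawn here, read from left to right, is a ring closure of an N-imidoyl nitrile imine to a 4H-1,2,4-triazole.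

What I want from the calculation is a path for that one closure, told from the open chain to the ring. Unless something else is named, an energy here is an electronic energy at B3LYP-D3(BJ)/def2-SVP in the gas phase and a barrier is counted from the minimum at the reactant end of the path. The bond orders are of Wiberg's kind, in the IAO basis.

Look at C5 and N2, the two atoms that have to meet. In the calculation, at 2% of the stretch of the path in which the bonds change, the electronic energy at B3LYP-D3(BJ)/def2-SVP in the gas phase is 5.7 kcal/mol above the minimum at the reactant end of the path, with C5-N2 at 2.62 Å (bond order 0.12).

Where does the transition state lie? The transition state comes at 17% of the stretch of the path in which the bonds change.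

How high is the barrier to closing the ring? The calculation gives a barrier of 6.2 kcal/mol at B3LYP-D3(BJ)/def2-SVP in the gas phase, in electronic energy, above the minimum at the reactant end of the path. Beside it stands a barrier of 4.6 kcal/mol at ωB97M-V/def2-TZVP//B3LYP-D3(BJ)/def2-SVP in the gas phase, in electronic energy, above the minimum at the reactant end of the path.

Is that transition state early or late? Judged by how far the bond change has come at the transition state, 12% (under 40% early, over 60% late), the transition state is early; the per cent of the stretch says where it lies on the way, which is another measure. The path runs in one stage.

And where does C5-N2 reach the middle of its change? C5-N2 has made half of its change by 57% of the stretch of the path in which the bonds change.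

Look again at C5-N2, the bond that closes the ring. At 76% of the stretch of the path in which the bonds change, the electronic energy at B3LYP-D3(BJ)/def2-SVP in the gas phase is 15.5 kcal/mol below the minimum at the reactant end of the path, with C5-N2 at 1.73 Å (bond order 0.88). At 76% of that stretch the path is not yet at its end: the energy there lies 33.2 kcal/mol above the minimum at the product end of the path. The step as drawn has a reaction energy of -48.7 kcal/mol at B3LYP-D3(BJ)/def2-SVP in the gas phase, in electronic energy, between the minima at the two ends of the path. With the geometries unchanged, a better level, ωB97M-V/def2-TZVP, gives this step a reaction energy of -56.6 kcal/mol.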